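`[CH2:8]=[CH:7][CH:2]=[CH2:3].CS(=O)(=O)[C:5](C)=[CH2:6]`

Look with me at what sits on the reacting atoms, before any energy comes up. All four members start from the diene `[CH2:8]=[CH:7][CH:2]=[CH2:3]`, and its two ends, C8 and C3, are bare methylene ends. Its partner is a substituted alkene. One carbon of that double bond, C6, is a methylene end as well. The other, C5, carries a methyl group and the group that varies.

What has to happen? Two bonds form, C8-C6 and C3-C5, and the reacting atoms make a ring of six atoms. C7-C2 rises to a double bond, while C8-C7, C2-C3 and C6-C5 each drop to a single bond. You can follow all of this in the methylsulfonyl member, written out with its labels: `[CH2:8]=[CH:7][CH:2]=[CH2:3].CS(=O)(=O)[C:5](C)=[CH2:6]>>CS(=O)(=O)[C@@:5]1(C)[CH2:3][CH:2]=[CH:7][CH2:8][CH2:6]1`.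

Where does the series differ, then? Only at the group on C5, directly on one of the two carbons of the partner's double bond. In the methylsulfonyl member, `[CH2:6]=[C:5](C)S(C)(=O)=O`, C5 is bonded to a sulfur atom that also carries two oxygen atoms and a methyl group. In the nitro member, `[CH2:6]=[C:5](C)[N+](=O)[O-]`, C5 is bonded to a nitrogen atom with a formal positive charge, and one of its two oxygen atoms has a formal negative charge. In the acetyl member, `[CH2:6]=[C:5](C)C(C)=O`, and the formyl member, `[CH2:6]=[C:5](C)C=O`, C5 is bonded to a carbonyl carbon. That carbon bears a methyl group in the acetyl member and a hydrogen in the formyl member. Sort the members by the atom bonded to C5, and you get three groups: sulfur, nitrogen, and the carbonyl carbon shared by two members.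

How high are the barriers? One convention comes before the numbers: barriers are counted from the separated molecules; unless something else is named they are given in electronic energy, in the gas phase, at ωB97M-V/def2-TZVP//B3LYP-D3(BJ)/def2-SVP. Begin with the methylsulfonyl and nitro members: the barrier in electronic energy above the separated molecules at ωB97M-V/def2-TZVP//B3LYP-D3(BJ)/def2-SVP in the gas phase for the methylsulfonyl member, 18.2 kcal/mol, and that for the nitro member, 17.3 kcal/mol, are about the same. The acetyl and formyl members come next: the barrier in electronic energy above the separated molecules at ωB97M-V/def2-TZVP//B3LYP-D3(BJ)/def2-SVP in the gas phase for the acetyl member, 19.2 kcal/mol, and that for the formyl member, 19.7 kcal/mol, are about the same. Across the four, the calculation gives a range of 2.4 kcal/mol between the lowest and the highest value of the barrier in electronic energy above the separated molecules at ωB97M-V/def2-TZVP//B3LYP-D3(BJ)/def2-SVP in the gas phase in the series.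

Now you can ask which other quantity changes from member to member along with the barrier. Take one at a time, beginning with the energy of the whole reaction, from the two separate molecules to the ring. In rising order of the reaction energy in electronic energy between the separate, relaxed molecules of the two sides at ωB97M-V/def2-TZVP//B3LYP-D3(BJ)/def2-SVP in the gas phase: the nitro member, -49.7 kcal/mol, and the methylsulfonyl member, -48.9 kcal/mol, about the same; the acetyl member, -44.3 kcal/mol; the formyl member, -43.1 kcal/mol. Does the reaction energy go along with the barrier here? Among the four members, in every pair that differs in both, the lower barrier in electronic energy above the separated molecules at ωB97M-V/def2-TZVP//B3LYP-D3(BJ)/def2-SVP in the gas phase goes with the lower reaction energy between the separate, relaxed molecules of the two sides.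

Now turn to the transition state itself. You need one definition for what comes: charges are IAO charges and bond orders are Wiberg bond orders in the IAO basis, at B3LYP-D3(BJ)/def2-SVP. How far along is the reaction at that point? In the calculation, the transition state is early in all four members.

Take C5, the atom that bears the group. In rising order of the charge on C5 at the transition state: the methylsulfonyl member, -0.23 e; the acetyl member, -0.04 e, and the formyl member, -0.04 e, about the same; the nitro member, 0.04 e. Does the charge on C5 go along with the barrier? Among the four members, in two of the three pairs that differ in both, the lower barrier in electronic energy above the separated molecules at ωB97M-V/def2-TZVP//B3LYP-D3(BJ)/def2-SVP in the gas phase goes with the more positive charge on C5 at the transition state, in the other one with the more negative: the two do not go one way together.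

Now turn to the two new bonds, C8-C6 and C3-C5. Which of them has come further? For two members the calculation says that C8-C6 is further along than C3-C5 at the transition state of the formyl member, and that at the transition state of the acetyl member, C3-C5 is less advanced than C8-C6. In the optimised structures, C8-C6 is further along than C3-C5 at the transition state of the nitro member. What are the distances themselves? In rising order of the length of C8-C6 at the transition state: the formyl member, 2.04 Å, and the acetyl member, 2.05 Å, about the same; the nitro member, 2.10 Å; the methylsulfonyl member, 2.19 Å. In rising order of the length of C3-C5 at the transition state: the methylsulfonyl member, 2.38 Å; the nitro member, 2.48 Å; the acetyl member, 2.58 Å; the formyl member, 2.64 Å. And the C3-C5 distance at the transition state: does it go along with the barrier? Among the four members, in every pair that differs in both, the lower barrier in electronic energy above the separated molecules at ωB97M-V/def2-TZVP//B3LYP-D3(BJ)/def2-SVP in the gas phase goes with the shorter C3-C5 distance at the transition state.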